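Start with what you can read off the drawing: `Fc1cccc([C:3]#[N+:5][S-:6])c1.CC(C)(C)[C:2]#[CH:7]>>CC(C)(C)[c:2]1[c:3](-c2cccc(F)c2)[n:5][s:6][cH:7]1`. On the left, C3 carries a fluorophenyl ring and is joined to N5, which bears a positive charge, and N5 is joined to S6, which bears a negative one. In the second molecule, C2 carries a tert-butyl group and C7 carries a hydrogen. What has to happen? C3-C2 forms and S6-C7 forms. Now look at the right-hand side: the product holds a five-membered ring, and the tert-butyl group and the fluorophenyl ring sit on neighbouring ring atoms.

The step drawn here, read from left to right, is a 1,3-dipolar cycloaddition of a nitrile sulfide to an alkyne.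

What would you expect from the structures alone? The forecaster mistakenly reasoned that the nitrile sulfide had a weak carbon-sulfur pi bond, when in fact the sulfur is bonded only to nitrogen. It reasoned that the dipole would bend readily on the way to the saddle point. The forecaster thought the alkyne would be a poor partner. The forecaster expected the tert-butyl group next to the aryl ring to raise the barrier. And the energy of the whole step? The forecaster reasoned that two pi bonds would give way to two sigma bonds. It reasoned that the supposed weak carbon-sulfur pi bond would vanish (its earlier mistake again, as the pi bonds lost are in C3-N5 and C2-C7) and that the new ring would bring extra stabilisation.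

Now for the numbers. What does "the barrier" mean? Before you can answer, fix the convention: unless something else is named, an energy here is an electronic energy at ωB97M-V/def2-TZVP on geometries from B3LYP-D3(BJ)/def2-SVP in the gas phase, and a barrier is counted from the separated molecules. How high is the climb, then? The calculation gives a 15.6 kcal/mol barrier in electronic energy above the separated molecules at ωB97M-V/def2-TZVP//B3LYP-D3(BJ)/def2-SVP in the gas phase. The blind forecast of 13.0 kcal/mol for the barrier in electronic energy above the separated molecules at ωB97M-V/def2-TZVP//B3LYP-D3(BJ)/def2-SVP in the gas phase lies 2.6 kcal/mol under the calculated value.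

Where else can you start the count? At the complex that the two molecules form. From there the same saddle point shows a 22.5 kcal/mol barrier in electronic energy above the complex of the two partners at ωB97M-V/def2-TZVP//B3LYP-D3(BJ)/def2-SVP in the gas phase.

Next, leave the geometries alone and vary the method. What does each level say? With the saddle point and the minima on both sides kept as optimised at B3LYP-D3(BJ)/def2-SVP, the barrier in electronic energy above the separated molecules in the gas phase comes to 12.2 kcal/mol at B3LYP-D3(BJ)/def2-SVP, 13.5 kcal/mol at PBE0-D3(BJ)/def2-TZVP, 16.7 kcal/mol at ωB97X-D/6-311+G(d,p) and 15.6 kcal/mol at ωB97M-V/def2-TZVP. Take the shifts against the geometry's own level one at a time. Set against B3LYP-D3(BJ)/def2-SVP, PBE0-D3(BJ)/def2-TZVP//B3LYP-D3(BJ)/def2-SVP raises the barrier, counted from the separated molecules, by 1.3 kcal/mol, both in electronic energy in the gas phase. Set against B3LYP-D3(BJ)/def2-SVP, ωB97X-D/6-311+G(d,p)//B3LYP-D3(BJ)/def2-SVP raises the barrier, counted from the separated molecules, by 4.5 kcal/mol, both in electronic energy in the gas phase.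

And where does the step lead? The product lies at the end of it. The step comes with a reaction energy in electronic energy between the separate, relaxed molecules of the two sides at ωB97M-V/def2-TZVP//B3LYP-D3(BJ)/def2-SVP in the gas phase that comes to -82.0 kcal/mol. The blind forecast of -66.0 kcal/mol for the reaction energy in electronic energy between the separate, relaxed molecules of the two sides at ωB97M-V/def2-TZVP//B3LYP-D3(BJ)/def2-SVP in the gas phase lies 16.0 kcal/mol over the calculated value. You can also quote a reaction energy in electronic energy between the minima at the two ends of the path at ωB97M-V/def2-TZVP//B3LYP-D3(BJ)/def2-SVP in the gas phase that comes to -75.2 kcal/mol. The same two minima give a reaction energy in electronic energy between the minima at the two ends of the path at B3LYP-D3(BJ)/def2-SVP in the gas phase that comes to -65.4 kcal/mol.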